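Student: People quote "the barrier" of this ring closure, but which number is that, exactly?

Tutor: Start with the drawing: `Br[C:6]([CH:7]=[CH2:8])=[CH2:9].COC(OC)/[CH:2]=[N:3]/C>>COC(OC)[C@@H:2]1[CH2:9][C:6](Br)=[CH:7][CH2:8][N:3]1C`. Bromine sits on C6, which is bonded to C7 and to the methylene end C9. C8 is the other methylene end, on C7. On the partner, C2 bears the dimethoxymethyl group and N3 bears a methyl group. Two bonds form, C9-C2 and C8-N3, so a ring of six atoms closes. C6-C7 rises to a double bond. C9-C6 drops to a single bond, C7-C8 drops to a single bond and C2-N3 drops to a single bond. The step drawn here, read from left to right, is a hetero-Diels-Alder reaction of a diene with a heterodienophile.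

The transition state is exo. How high does it stand over the two separated molecules? How does that figure move with the kind of energy, with the level of theory, with the medium?

To answer, fix a convention: energies are given in electronic energy at ωB97M-V/def2-TZVP//B3LYP-D3(BJ)/def2-SVP in the gas phase and a barrier is counted from the separated molecules, unless something else is named. The calculation finds a 20.7 kcal/mol barrier in electronic energy above the separated molecules at ωB97M-V/def2-TZVP//B3LYP-D3(BJ)/def2-SVP in the gas phase. Every figure below belongs to this same saddle point.

Now walk through the kinds of energy. Next comes a 23.0 kcal/mol barrier in electronic energy with zero-point energy above the separated molecules at ωB97M-V/def2-TZVP//B3LYP-D3(BJ)/def2-SVP in the gas phase. The enthalpy of activation is the enthalpy of the transition state minus that of the separated molecules, taken at constant pressure. For that quantity we have a 22.2 kcal/mol barrier in enthalpy above the separated molecules at ωB97M-V/def2-TZVP//B3LYP-D3(BJ)/def2-SVP in the gas phase. Free energy then enters as a 37.0 kcal/mol barrier in free energy (harmonic, 1 atm) above the separated molecules at ωB97M-V/def2-TZVP//B3LYP-D3(BJ)/def2-SVP in the gas phase. Changing the treatment of the low modes gives a 37.7 kcal/mol barrier in free energy (low modes after Grimme, 1 atm) above the separated molecules at ωB97M-V/def2-TZVP//B3LYP-D3(BJ)/def2-SVP in the gas phase. Changing the standard state gives a 35.1 kcal/mol barrier in free energy (harmonic, 1 M) above the separated molecules at ωB97M-V/def2-TZVP//B3LYP-D3(BJ)/def2-SVP in the gas phase. With both changes, the value is a 35.8 kcal/mol barrier in free energy (low modes after Grimme, 1 M) above the separated molecules at ωB97M-V/def2-TZVP//B3LYP-D3(BJ)/def2-SVP in the gas phase.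

Now keep the geometries and vary the level: one set of structures, the saddle point and the minima on both sides as optimised at B3LYP-D3(BJ)/def2-SVP, gives a barrier in electronic energy above the separated molecules in the gas phase of 12.6 kcal/mol at B3LYP-D3(BJ)/def2-SVP, 24.4 kcal/mol at B3LYP/6-31G(d), 19.6 kcal/mol at M06-2X/def2-TZVP, 16.0 kcal/mol at PBE0-D3(BJ)/def2-TZVP and 20.7 kcal/mol at ωB97M-V/def2-TZVP. Take the shifts in turn. To begin, with B3LYP-D3(BJ)/def2-SVP as the reference, B3LYP/6-31G(d)//B3LYP-D3(BJ)/def2-SVP gives a barrier, counted from the separated molecules, that is 11.8 kcal/mol higher, in electronic energy in the gas phase. Next, with B3LYP-D3(BJ)/def2-SVP as the reference, M06-2X/def2-TZVP//B3LYP-D3(BJ)/def2-SVP gives a barrier, counted from the separated molecules, that is 7.0 kcal/mol higher, in electronic energy in the gas phase. Then, with B3LYP-D3(BJ)/def2-SVP as the reference, PBE0-D3(BJ)/def2-TZVP//B3LYP-D3(BJ)/def2-SVP gives a barrier, counted from the separated molecules, that is 3.4 kcal/mol higher, in electronic energy in the gas phase.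

Solvent comes last. Going from the gas phase to a conductor-like polarizable continuum model of acetonitrile at B3LYP-D3(BJ)/def2-SVP, in electronic energy, raises the barrier, counted from the separated molecules, by 2.0 kcal/mol, while going from the gas phase to the SMD (solvation model based on density) continuum model of acetonitrile at B3LYP-D3(BJ)/def2-SVP, in electronic energy, raises the barrier, counted from the separated molecules, by 1.1 kcal/mol. For the other solvent, going from the gas phase to a conductor-like polarizable continuum model of toluene at B3LYP-D3(BJ)/def2-SVP, in electronic energy, raises the barrier, counted from the separated molecules, by 1.1 kcal/mol, while going from the gas phase to the SMD (solvation model based on density) continuum model of toluene at B3LYP-D3(BJ)/def2-SVP, in electronic energy, moves the barrier, counted from the separated molecules, by 0.5 kcal/mol: the two values count as about the same.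

Last, look at where the step leads. The step has a reaction energy of -32.2 kcal/mol in electronic energy between the minima at the two ends of the path at ωB97M-V/def2-TZVP//B3LYP-D3(BJ)/def2-SVP in the gas phase. The calculation also reports a reaction energy of -31.7 kcal/mol in electronic energy between the minima at the two ends of the path at B3LYP-D3(BJ)/def2-SVP in the gas phase.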